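`[CH4:7].O[C:2](=[C:8]=[NH:1])[C-:5]=[NH2+:3]`

Let us start with the bonds. C7-C5 forms and C8-H7 forms, while C7-H7 breaks. We write methane, `[CH4:7]`, on the left of the board and its partner, `O[C:2](=[C:8]=[NH:1])[C-:5]=[NH2+:3]`, beside it. In the partner, C5 carries the formal negative charge and N3 the formal positive one; C5 is bonded to C2, C2 bears the hydroxyl group and is double-bonded to C8, and C8 is double-bonded to N1.

In the product, `[H]/[N:1]=[CH:8]/[C:2](O)=[C:5](/[NH2:3])[CH3:7]`, the methyl carbon C7 sits on C5 and the former H7 sits on C8. As drawn, C5-N3 drops to a single bond, C2-C5 rises to a double bond and C2-C8 drops to a single bond.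

At the saddle point five of the named atoms form a ring, namely C7, H7, C8, C2 and C5. The bond C5-N3 changes and lies outside that ring.

Now we need an energy, and a convention to go with it: unless something else is named, an energy here is an electronic energy at B3LYP-D3(BJ)/def2-SVP in the gas phase, and a barrier is counted from the separated molecules. The saddle point and the minima on both sides are optimised at B3LYP-D3(BJ)/def2-SVP, and every other level is a single point on those geometries.

How high is the barrier for taking methane apart across C5 and C8? How far does the number differ from one level to another? We take the levels by name, one after another: with the saddle point and the minima on both sides kept as optimised at B3LYP-D3(BJ)/def2-SVP, the barrier in electronic energy above the separated molecules in the gas phase comes to 39.6 kcal/mol at B3LYP-D3(BJ)/def2-SVP, 43.5 kcal/mol at B3LYP/def2-SVP, 50.9 kcal/mol at M06-2X/def2-TZVP and 51.6 kcal/mol at ωB97M-V/def2-TZVP.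

Next come the shifts against the level of the geometries, in the same order. We begin with the dispersion-free variant: in electronic energy in the gas phase, the change from B3LYP-D3(BJ)/def2-SVP to B3LYP/def2-SVP//B3LYP-D3(BJ)/def2-SVP raises the barrier, counted from the separated molecules, by 3.9 kcal/mol. For the next level on the board, in electronic energy in the gas phase, the change from B3LYP-D3(BJ)/def2-SVP to M06-2X/def2-TZVP//B3LYP-D3(BJ)/def2-SVP raises the barrier, counted from the separated molecules, by 11.4 kcal/mol. For the remaining level, in electronic energy in the gas phase, the change from B3LYP-D3(BJ)/def2-SVP to ωB97M-V/def2-TZVP//B3LYP-D3(BJ)/def2-SVP raises the barrier, counted from the separated molecules, by 12.0 kcal/mol.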